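In `CN(C)C(=O)[CH:4]=[N+:7]=[N-:1].CC(=O)[C:9]#[CH:3]>>CC(=O)[C:9]1=[CH:3][C@@H:4](C(=O)N(C)C)[N:7]=[N:1]1`, a dimethylamide group stands on C4 of the diazo compound and an acetyl group stands on C9 of the alkyne.

As drawn, from left to right, this step is a 1,3-dipolar cycloaddition of a diazo compound to an alkyne.

C4 also bears one hydrogen, and a double bond joins it to N7, the middle nitrogen, which carries the formal positive charge; the formal negative charge lies on the end nitrogen, N1. The other alkyne carbon, C3, bears one hydrogen, and a triple bond joins it to C9. The new bond C4-C3 links the carbon bearing the dimethylamide group to the alkyne carbon bearing hydrogen, and the new bond N1-C9 links the end nitrogen to the carbon bearing the acetyl group. C4-N7 drops to a single bond. C3-C9 is a double bond in the product, where the alkyne had its triple bond. The product `CC(=O)[C:9]1=[CH:3][C@@H:4](C(=O)N(C)C)[N:7]=[N:1]1` is a five-membered ring built from C9, C3, C4, N7 and N1, and it carries no formal charges. C4 is a stereocentre there, with its hydrogen, the dimethylamide group, C3 and N7 as its four substituents.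

As its zero a barrier has the separated molecules; the structures are the gas-phase ones throughout, and a solvent model is laid on them in single-point calculations; all barriers rest on electronic energies from B3LYP-D3(BJ)/def2-SVP. The barrier of this step is 10.8 kcal/mol in a conductor-like polarizable continuum model of acetonitrile, 10.1 kcal/mol in the SMD (solvation model based on density) continuum model of acetonitrile; the shift with the change of model is -0.7 kcal/mol. Across the 520 steps counted in this class, the median of the shifts is -0.8 kcal/mol, and -1.3 kcal/mol to -0.2 kcal/mol is the span of eight in ten; this step, itself counted, lies within that span. With a further step of the class in view, its barrier in the conductor-like model of acetonitrile less 0.8 kcal/mol stands for the one in the SMD model of acetonitrile; the margin on that is 0.6 kcal/mol, the farthest that the span runs from its median; the margin takes up the spread of the shift: how near a continuum model comes to a real solvent is another matter; with 0.6 kcal/mol of margin on 0.8 kcal/mol, eight cases of ten share the sign of the shift, while its size runs from -1.3 kcal/mol to -0.2 kcal/mol. Carried out on this step, the rule gives 10.8 kcal/mol less 0.8 kcal/mol, that is 10.0 kcal/mol; the barrier computed in the SMD model of acetonitrile is 10.1 kcal/mol; the gap, 0.1 kcal/mol, lies inside the margin; had nothing been taken off, 0.7 kcal/mol would lie between the two.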